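`Cl[C:3]#[N+:7][N-:6]c1ccccc1.c1coc(C[C:9]#[CH:4])n1>>Cl[c:3]1[n:7][n:6](-c2ccccc2)[c:9](Cc2ncco2)[cH:4]1`

`Cl[C:3]#[N+:7][N-:6]c1ccccc1.FC(F)C[C:9]#[CH:4]>>FC(F)C[c:9]1[n:6](-c2ccccc2)[n:7][c:3](Cl)[cH:4]1`

The pair shown is made of two reactions of a single class: from left to right as drawn, a 1,3-dipolar cycloaddition of a nitrile imine to an alkyne each time.

One swap separates the two structures: the oxazol-2-yl member carries an oxazol-2-yl group where the difluoromethyl member carries a difluoromethyl group. On the left-hand side of each member stand two molecules. One is the nitrile imine, identical in both: chlorine on C3, a triple bond from C3 to N7, N7 bonded to N6, a phenyl ring on N6, formal plus charge on N7, formal minus charge on N6. The other is a terminal alkyne, with C4 as the end carbon bearing its hydrogen and C9 as the inner carbon, and on C9 a methylene group that carries the member's own group.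

On the right-hand side of each member stands one molecule, a pyrazole with a five-membered ring. Its ring atoms, in order, are C3, C4, C9, N6 and N7. For both members, two bonds form: C3-C4 and N6-C9. No pair of atoms bonded on the left is unbonded on the right. C3-N7 and C4-C9, triple on the left, are ring bonds on the right, and the two formal charges are gone.

The swapped group is bonded to the methylene carbon, and that carbon is bonded to C9. On both sides, then, the group sits further off, one atom removed from C9.

Lower means more negative or less positive, and a lower member is named only where the two differ by more than 1.0 kcal/mol; what is compared throughout is the reaction energy at B3LYP-D3(BJ)/def2-SVP in the gas phase; a reaction energy is, for both members, the difference between the separate, relaxed molecules of the two sides, left-hand side subtracted from right-hand side; the four numbers rest on the structures optimised at B3LYP-D3(BJ)/def2-SVP, on which the harmonic frequencies are computed at the same level; in the free energies the temperature is 298.15 K and each molecule is an ideal gas at 1 atm; where two molecules become one, the free motion of two is traded for vibration in one, and the entropy so lost puts the reaction energy in free energy above the electronic one.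

In electronic energy, -115.5 kcal/mol is computed as the reaction energy of the oxazol-2-yl member, -113.7 kcal/mol as that of the difluoromethyl member, so that the oxazol-2-yl member lies 1.8 kcal/mol lower.

The oxazol-2-yl member's reaction energy in free energy amounts to -95.1 kcal/mol, the difluoromethyl member's to -93.5 kcal/mol: a difference of 1.6 kcal/mol, and the oxazol-2-yl member lies lower.

Run the difluoromethyl member's reaction forwards and the oxazol-2-yl member's backwards, on paper: the energy of that exchange is the difluoromethyl member's reaction energy less the oxazol-2-yl member's.

The step from electronic energy to free energy changes the reaction energy of the oxazol-2-yl member by +20.4 kcal/mol and that of the difluoromethyl member by +20.2 kcal/mol; the difference between the two changes by 0.2 kcal/mol, from +1.8 kcal/mol to +1.6 kcal/mol.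

For 114 pairs from 136 reactions of the class, a reaction energy shifts by 19.5 kcal/mol in the median, a difference by 0.4 kcal/mol (sizes only); eight in ten differences change by 1.0 kcal/mol at most; for the 87 pairs that can be ranked in electronic energy, the ranking in free energy is the same in 83, reversed in 1 and too close to call in 3; this pair is part of that count.

For a pair of the class that was not counted, take the difference in free energy to be its value in electronic energy: within 1.0 kcal/mol of that value eight times out of ten; the lower member stays the lower in 83 of 87 pairs that can be ranked; the 0.4 kcal/mol of a difference compares with 19.5 kcal/mol for a reaction energy on its own: at least double; the counts compare one setting with the other and give no verdict on the harmonic treatment.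

The rule, applied to this pair, misses by 0.2 kcal/mol, within the 1.0 kcal/mol allowed; the ranking is the same both times: the oxazol-2-yl member lies lower in electronic energy and in free energy.

How often such an estimate holds was counted on some computed cases of the class; for further cases it may hold less often.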